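`CO[CH2:4]/[CH:1]=[CH:2]\[CH:6]=[CH2:5]>>CO/[CH:4]=[CH:1]/[CH:2]=[CH:6]\[CH3:5]`

`C[CH2:4]/[CH:1]=[CH:2]\[CH:6]=[CH2:5]>>C/[CH:4]=[CH:1]/[CH:2]=[CH:6]\[CH3:5]`

Taken from left to right as drawn, the one reaction is a [1,5]-sigmatropic hydrogen shift and so is the other.

One group is changed from one reaction to the other: the methoxy member carries a methoxy group on C4, and the methyl member carries a methyl group there. On the left-hand side of each reaction stands an open-chain diene, with double bonds at C1-C2 and C6-C5, C5 as a methylene end, and C4 holding two hydrogens, one of them H4, beside the group. On the right-hand side stands an isomeric diene, with double bonds at C4-C1 and C2-C6; C1-C2 and C6-C5 are single there. The right-hand side has the H4-C5 bond, which the left-hand side lacks, and the H4-C4 bond is gone. C5 ends the chain with three hydrogens. On both sides the group sits directly on C4, an atom whose bonds change, at the opposite end of the chain from C5: on the left on a carbon with single bonds alone, on the right on a carbon of the C4-C1 double bond.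

Lower means further towards the negative; at 1.0 kcal/mol or less apart, two reaction energies are too close to call; the four reaction energies are electronic energies, computed for the gas phase; reactants and products keep the structures optimised at B3LYP-D3(BJ)/def2-SVP, at whichever level their energy is computed; one definition serves both members: right-hand side less left-hand side, taken between the reactant and the product, each at its lowest located minimum.

The methoxy member has a reaction energy of -8.3 kcal/mol at M06-2X/def2-TZVP, the methyl member one of -3.3 kcal/mol; the two differ by 5.0 kcal/mol, with the methoxy member the lower.

Taken at ωB97M-V/def2-TZVP, the reaction energy is -7.8 kcal/mol in the methoxy member's case and -3.1 kcal/mol in the methyl member's; the methoxy member's reaction energy is the lower of the two, by 4.7 kcal/mol.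

The methyl member's reaction energy less the methoxy member's equals the energy of an exchange on paper, in which the methyl member's reaction runs forwards and the methoxy member's backwards.

On going from M06-2X/def2-TZVP to ωB97M-V/def2-TZVP the reaction energy of the methoxy member shifts by +0.5 kcal/mol, the one of the methyl member by +0.2 kcal/mol; the difference between the two changes by 0.3 kcal/mol, from +5.0 kcal/mol to +4.7 kcal/mol.

Within the class (146 counted pairs from 105 reactions), 0.2 kcal/mol is the median size of a difference's change, 0.6 kcal/mol that of a reaction energy's shift; in eight pairs out of ten the change is 0.6 kcal/mol or less; a lower member can be named at M06-2X/def2-TZVP in 65 pairs: at ωB97M-V/def2-TZVP the same member is lower in 63, the other in none, and the call is too close in 2; this pair was itself counted.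

In the case of one more pair from this class, the difference at M06-2X/def2-TZVP is kept as the estimate at ωB97M-V/def2-TZVP, with 0.6 kcal/mol either way covering eight cases out of ten; of the 65 ranked pairs the ranking survives in 63; for a single reaction energy the median shift is 0.6 kcal/mol, two times the difference's 0.2 kcal/mol or more; the counts compare one setting with the other and give no verdict on either level.

In this pair the difference changes by 0.3 kcal/mol, within the rule's 0.6 kcal/mol; the methoxy member stays the lower member, at M06-2X/def2-TZVP and at ωB97M-V/def2-TZVP.

How often such an estimate holds was counted on some computed cases of the class; for further cases it may hold less often.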